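What is the barrier of the step `Br[C:2]([CH:1]=[CH2:8])=[CH2:7].C[C:4](C1CC1)=[S:6]>>C[C@@:4]1(C2CC2)[CH2:7][C:2](Br)=[CH:1][CH2:8][S:6]1`, and how does its number depend on what is counted?

C7-C4 and C8-S6 are the two bonds to be made. C7 and C8 are the two methylene ends of the diene, while C4 and S6 are the two ends of the thiocarbonyl group. Nothing breaks as drawn: C4-S6 drops to a single bond, as do C7-C2 and C1-C8, and C2-C1 rises to a double bond. Bromine stays on C2, and C4 keeps its methyl and cyclopropyl groups. A ring of six atoms closes through C4, C7, C2, C1, C8 and S6.

The step drawn here, read from left to right, is a hetero-Diels-Alder reaction of a diene with a thiocarbonyl compound.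

At the transition state the reacting atoms form a ring of six atoms, and its shape is exo with the cyclopropyl group as reference. How high does this saddle point stand? What becomes of that number from one kind of energy to the next? And from where is it counted?

The answer starts from a convention, the setting, unless another is named: electronic energy, ωB97M-V/def2-TZVP//B3LYP-D3(BJ)/def2-SVP, the gas phase, with a barrier measured from the separated molecules. On that footing the step has a barrier of 14.8 kcal/mol in electronic energy above the separated molecules at ωB97M-V/def2-TZVP//B3LYP-D3(BJ)/def2-SVP in the gas phase.

The vibrations enter through a barrier of 16.2 kcal/mol in electronic energy with zero-point energy above the separated molecules at ωB97M-V/def2-TZVP//B3LYP-D3(BJ)/def2-SVP in the gas phase. The thermal terms then bring a barrier of 15.6 kcal/mol in enthalpy above the separated molecules at ωB97M-V/def2-TZVP//B3LYP-D3(BJ)/def2-SVP in the gas phase. The next kind of energy yields a barrier of 29.7 kcal/mol in free energy (harmonic, 1 atm) above the separated molecules at ωB97M-V/def2-TZVP//B3LYP-D3(BJ)/def2-SVP in the gas phase.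

The treatment of low modes after Grimme gives each vibration an entropy between that of a harmonic oscillator and that of a free rotor, nearer the rotor the softer the vibration, and it leaves zero-point energy and enthalpy harmonic. Applied to this step, it gives a barrier of 30.3 kcal/mol in free energy (low modes after Grimme, 1 atm) above the separated molecules at ωB97M-V/def2-TZVP//B3LYP-D3(BJ)/def2-SVP in the gas phase.

The standard state remains to be changed. The harmonic treatment then gives a barrier of 27.8 kcal/mol in free energy (harmonic, 1 M) above the separated molecules at ωB97M-V/def2-TZVP//B3LYP-D3(BJ)/def2-SVP in the gas phase. The treatment after Grimme gives a barrier of 28.4 kcal/mol in free energy (low modes after Grimme, 1 M) above the separated molecules at ωB97M-V/def2-TZVP//B3LYP-D3(BJ)/def2-SVP in the gas phase.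

Now to the question of where the count begins. The step then has a barrier of 18.5 kcal/mol in electronic energy above the complex of the two partners at ωB97M-V/def2-TZVP//B3LYP-D3(BJ)/def2-SVP in the gas phase. The matching figure for the treatment after Grimme is a barrier of 21.1 kcal/mol in free energy (low modes after Grimme, 1 M) above the complex of the two partners at ωB97M-V/def2-TZVP//B3LYP-D3(BJ)/def2-SVP in the gas phase.

Set the two zeros side by side, and counted from the complex of the two partners the barrier in electronic energy at B3LYP-D3(BJ)/def2-SVP in the gas phase is 5.3 kcal/mol higher than counted from the separated molecules. The depth of the complex is no sharp number here: in a double-zeta basis close partners borrow each other's basis functions, and that lowers both the complex and the transition state by a few kcal/mol against the separated molecules.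

Where does the step lead? The path shows a reaction energy of -27.0 kcal/mol in electronic energy between the minima at the two ends of the path at B3LYP-D3(BJ)/def2-SVP in the gas phase. The step has a reaction energy of -30.9 kcal/mol in electronic energy between the minima at the two ends of the path at ωB97M-V/def2-TZVP//B3LYP-D3(BJ)/def2-SVP in the gas phase.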